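What is the barrier of this step, and how does its number depend on where the count starts and on the level of theory?

In `C=CC[N:2]=[N+:7]=[N-:9].CO/[CH:1]=[CH:3]/C>>C=CC[N:2]1[N:7]=[N:9][C@@H:3](C)[C@@H:1]1OC`, the allyl group sits on N2, at one end of the azide, N7 stands in the middle and N9 is the other end. In the alkene, C1 bears the methoxy group and C3 bears the methyl group. Two bonds form, N2-C1 and N9-C3. C1-C3 drops to a single bond. N2-N7 drops to a single bond too. The product `C=CC[N:2]1[N:7]=[N:9][C@@H:3](C)[C@@H:1]1OC` holds a ring of five atoms: N2, N7, N9, C3 and C1.

As drawn, from left to right, this step is a 1,3-dipolar cycloaddition of an azide to an alkene.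

The forecaster reasoned that the linear azide would have to bend on the way to the saddle point. It thought that an azide with an alkyl group would be no strongly activated dipole. The forecaster reasoned that the methoxy group would raise the highest occupied orbital of the alkene and lower the barrier a little. Two new sigma bonds should form at the expense of one pi bond in each partner. The forecaster reasoned that turning the azide into a ring would cost some stabilisation, and it expected that cost to reduce the energy released.

For every energy that comes next, the level is ωB97M-V/def2-TZVP//B3LYP-D3(BJ)/def2-SVP in the gas phase, the energies are given in electronic energy and a barrier is counted from the separated molecules, unless something else is named. The calculation finds a 21.0 kcal/mol barrier at ωB97M-V/def2-TZVP//B3LYP-D3(BJ)/def2-SVP in the gas phase, in electronic energy, above the separated molecules. As for the climb, the blind forecast of 18.0 kcal/mol for the barrier in electronic energy above the separated molecules at ωB97M-V/def2-TZVP//B3LYP-D3(BJ)/def2-SVP in the gas phase lies 3.0 kcal/mol under the calculated value.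

The count can also begin at the complex that the two partners form. That zero yields a 25.4 kcal/mol barrier at ωB97M-V/def2-TZVP//B3LYP-D3(BJ)/def2-SVP in the gas phase, in electronic energy, above the complex of the two partners. Counted from the complex of the two partners the barrier in electronic energy at B3LYP-D3(BJ)/def2-SVP in the gas phase is 6.7 kcal/mol higher than counted from the separated molecules. One caution: in a basis of this size each partner borrows the other's basis functions once the two are close, which lowers the complex and the transition state by a few kcal/mol against the separated molecules (basis-set superposition).

The next question is what the level does to the same saddle point. On the geometries optimised at B3LYP-D3(BJ)/def2-SVP, the saddle point's and those of the minima on both sides, the barrier in electronic energy above the separated molecules in the gas phase comes to 14.0 kcal/mol at B3LYP-D3(BJ)/def2-SVP, 12.8 kcal/mol at B3LYP-D3(BJ)/6-31G(d), 17.9 kcal/mol at M06-2X/6-31G(d), 19.7 kcal/mol at ωB97X-D/6-311+G(d,p) and 21.0 kcal/mol at ωB97M-V/def2-TZVP. Taken one at a time, the shifts start with the smaller basis: going from B3LYP-D3(BJ)/def2-SVP to B3LYP-D3(BJ)/6-31G(d)//B3LYP-D3(BJ)/def2-SVP, in electronic energy in the gas phase, lowers the barrier, counted from the separated molecules, by 1.2 kcal/mol. With the same starting point for the comparison, going from B3LYP-D3(BJ)/def2-SVP to M06-2X/6-31G(d)//B3LYP-D3(BJ)/def2-SVP, in electronic energy in the gas phase, raises the barrier, counted from the separated molecules, by 3.9 kcal/mol. The last comparison is this one: going from B3LYP-D3(BJ)/def2-SVP to ωB97X-D/6-311+G(d,p)//B3LYP-D3(BJ)/def2-SVP, in electronic energy in the gas phase, raises the barrier, counted from the separated molecules, by 5.7 kcal/mol.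

The path ends at the ring. The path has a reaction energy of -28.1 kcal/mol at ωB97M-V/def2-TZVP//B3LYP-D3(BJ)/def2-SVP in the gas phase, in electronic energy, between the minima at the two ends of the path. The same path has a reaction energy of -22.5 kcal/mol at B3LYP-D3(BJ)/def2-SVP in the gas phase, in electronic energy, between the minima at the two ends of the path. The calculation gives a reaction energy of -33.7 kcal/mol at ωB97M-V/def2-TZVP//B3LYP-D3(BJ)/def2-SVP in the gas phase, in electronic energy, between the separate, relaxed molecules of the two sides. The blind forecast of -25.0 kcal/mol for the reaction energy in electronic energy between the separate, relaxed molecules of the two sides at ωB97M-V/def2-TZVP//B3LYP-D3(BJ)/def2-SVP in the gas phase lies 8.7 kcal/mol over the calculated value.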